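What did the forecaster have in hand? The two drawn structures, the list of bonds that change, and the kind of calculation that was asked for. It had no energy, no length and no bond order.

What do the structures show? The reactant is `[H]/N=C\[N:8]([C-:5]=[NH2+:7])/[C:3](C)=N\[H]` and the product is `[H]\N=C/[N:8]=[C:5](/[C:3](C)=N\[H])[NH2:7]`. In the reactant N8 is bonded to C5 and to C3. C5 carries a formal negative charge and N7 a formal positive one. In the product both formal charges are gone. C5-C3 forms and C3-N8 breaks. C5-N8 rises to a double bond, and C5-N7 drops to a single bond. C3, N8 and C5 are the three reacting atoms, so at the saddle point they make a ring of three.

How did the forecaster reason toward a barrier? The forecaster pictured C3 bridging N8 and C5 at the saddle point. It reasoned that C5 would be a good nucleophile tempered by its neighbour N7, and that C3 could accept the new bond while its bond to N8 weakens. It expected the collapse of the charge separation to make the step strongly downhill, and it thought that this driving force should bring the barrier down. It also held that the three-membered arrangement would keep the barrier from vanishing.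

What did it expect of the geometry? The forecaster thought that both partial bonds would be intermediate. It expected C3-N8 to be stretched beyond a single bond, and it expected C5-C3 to be the longer of the two. The forecaster judged that the transition state would be central.

What does the calculation give for the geometry? The saddle point shows lengths of 1.69 Å for C5-C3 and 1.66 Å for C3-N8 at the transition state. A word on definitions: charges are IAO charges and bond orders are Wiberg bond orders in the IAO basis, at B3LYP-D3(BJ)/def2-SVP on the data set's geometries. The calculation gives a C5-C3 bond order of 0.61 at the transition state and a C3-N8 bond order of 0.60. On how far each has come: C5-C3 has made 64% of its change in bond order, and C3-N8 has made 40% of its change in bond order. For the pair, on average the two forming and breaking bonds stand at 52% of their change in bond order.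

How high is the barrier? For what follows, energies are given in electronic energy at B3LYP-D3/TZVP in the gas phase, unless something else is named, and a barrier is counted from the reactant as the data set optimised it on its own. The energies are the RGD1 data set's own, at B3LYP-D3/TZVP; the set assigned the saddle point to this reaction with a trained classifier and reports no path followed from it at a DFT level; bond orders and charges are ours, at B3LYP-D3(BJ)/def2-SVP on the data set's geometries. The calculation gives a 40.0 kcal/mol barrier in electronic energy at B3LYP-D3/TZVP in the gas phase (above the reactant as the data set optimised it on its own). For the two sides it gives a reaction energy of -21.9 kcal/mol in electronic energy at B3LYP-D3/TZVP in the gas phase (between the molecules of the two sides, each as the data set optimised it on its own). The way back has a reverse barrier of 62.0 kcal/mol in electronic energy at B3LYP-D3/TZVP in the gas phase (above the product as the data set optimised it on its own).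

What became of the guesses? On the forming bond, the blind forecast of 2.05 Å for C5-C3 at the transition state came out 0.36 Å too long. On the breaking bond, the forecast of 1.90 Å for C3-N8 came out 0.24 Å too long. On the look of the saddle point, the blind forecast that the transition state would be central holds: the saddle point is central. On the height, the blind forecast of 18.0 kcal/mol for the barrier in electronic energy at B3LYP-D3/TZVP in the gas phase (above the reactant as the data set optimised it on its own) came out 22.0 kcal/mol too low.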